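A: Read the drawing first: `C/[C:9]([CH3:5])=[C:1](\C1CCC1)[CH:3]=[O:4]>>C[C:9](=[CH2:5])/[C:1](C1CCC1)=[CH:3]\[OH:4]`. C9 carries two methyl groups, and C5 is one of them, with H5 among its hydrogens. C9 is double-bonded to C1, which bears the cyclobutyl ring and the aldehyde carbon C3. C3 is double-bonded to O4.

B: So which bonds change?

A: The H5-C5 bond breaks and the H5-O4 bond forms. C5-C9 rises to a double bond, C9-C1 drops to a single bond, C1-C3 rises to a double bond, and C3-O4 drops to a single bond.

A: As drawn, from left to right, this step is a [1,5] sigmatropic shift of hydrogen from a methyl group, cis to the carbonyl group, to the oxygen of an enone or enal, giving a dienol.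

B: What would one expect from the structures alone?

A: The forecaster reasoned that the enal was the more stable form. The forecaster argued that trading the H5-C5 bond and the carbon-oxygen pi bond for the H5-O4 bond and a carbon-carbon pi bond should cost energy. It expected the extended conjugation of the dienol to pay some of that back. It also expected some relief at the substituted C9-C1 alkene.

B: And the climb to the saddle point?

A: The forecaster pictured H5 bridging two well-separated atoms during a reorganisation of the pi system. The forecaster reasoned that the climb from the enal should equal the barrier of the reverse shift plus the reaction energy. The forecaster judged that the cyclobutyl group on C1 should nudge the barrier up slightly.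

B: Now the calculation.

A: What follows is electronic energy at ωB97M-V/def2-TZVP on geometries from B3LYP-D3(BJ)/def2-SVP in the gas phase, with each barrier counted from the reactant at its lowest located minimum, wherever nothing else is named. The step has a barrier of 28.2 kcal/mol at ωB97M-V/def2-TZVP//B3LYP-D3(BJ)/def2-SVP in the gas phase, in electronic energy, above the reactant at its lowest located minimum. The blind forecast of 38.0 kcal/mol for the barrier in electronic energy above the reactant at its lowest located minimum at ωB97M-V/def2-TZVP//B3LYP-D3(BJ)/def2-SVP in the gas phase proved 9.8 kcal/mol too high.

B: And once the vibrations enter?

A: Next in line comes a barrier of 25.5 kcal/mol at ωB97M-V/def2-TZVP//B3LYP-D3(BJ)/def2-SVP in the gas phase, in electronic energy with zero-point energy, above the reactant at its lowest located minimum. After that the step shows a barrier of 24.8 kcal/mol at ωB97M-V/def2-TZVP//B3LYP-D3(BJ)/def2-SVP in the gas phase, in enthalpy, above the reactant at its lowest located minimum.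

B: What is the free energy of activation, strictly?

A: It is the height of the climb that enters the rate constant of a step at a given temperature. Here the step has a barrier of 26.3 kcal/mol at ωB97M-V/def2-TZVP//B3LYP-D3(BJ)/def2-SVP in the gas phase, in free energy (harmonic, 1 atm), above the reactant at its lowest located minimum.

B: And the low modes?

A: Their treatment brings a barrier of 26.1 kcal/mol at ωB97M-V/def2-TZVP//B3LYP-D3(BJ)/def2-SVP in the gas phase, in free energy (low modes after Grimme, 1 atm), above the reactant at its lowest located minimum.

B: The standard state?

A: The other choice brings a barrier of 26.3 kcal/mol at ωB97M-V/def2-TZVP//B3LYP-D3(BJ)/def2-SVP in the gas phase, in free energy (harmonic, 1 M), above the reactant at its lowest located minimum and a barrier of 26.1 kcal/mol at ωB97M-V/def2-TZVP//B3LYP-D3(BJ)/def2-SVP in the gas phase, in free energy (low modes after Grimme, 1 M), above the reactant at its lowest located minimum.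

B: Where does the step lead?

A: The step ends on a 6.7 kcal/mol reaction energy at ωB97M-V/def2-TZVP//B3LYP-D3(BJ)/def2-SVP in the gas phase, in electronic energy, between the minima at the two ends of the path. The step also has a 6.7 kcal/mol reaction energy at ωB97M-V/def2-TZVP//B3LYP-D3(BJ)/def2-SVP in the gas phase, in electronic energy, between the reactant and the product, each at its lowest located minimum. The blind forecast of 9.0 kcal/mol for the reaction energy in electronic energy between the reactant and the product, each at its lowest located minimum at ωB97M-V/def2-TZVP//B3LYP-D3(BJ)/def2-SVP in the gas phase proved 2.3 kcal/mol too high. The step carries an 8.6 kcal/mol reaction energy at B3LYP-D3(BJ)/def2-SVP in the gas phase, in electronic energy, between the minima at the two ends of the path.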